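Note to self on what "the barrier" means for one saddle point, starting from the step as drawn: `C1CC12[CH:5]=[CH:8][CH:9]=[CH:6]2.C[C:3]#[C:7]C#N>>C[C:3]1=[C:7](C#N)[C@H:6]2C3(CC3)[C@@H:5]1[CH:8]=[CH:9]2`.

Two bonds have to be made, C5-C3 and C6-C7, and no bond has to be broken outright. C3-C7 is drawn triple in `C[C:3]#[C:7]C#N` and double in `C[C:3]1=[C:7](C#N)[C@@H:6]2[CH:9]=[CH:8][C@H:5]1C21CC1`. C5-C8 drops to a single bond, C9-C6 drops to a single bond, and C8-C9 rises to a double bond. C3 carries the methyl group and C7 the cyano group. In `[CH:8]1=[CH:5]C2([CH:6]=[CH:9]1)CC2`, C5 and C6 are the two ring carbons bonded to the carbon shared with the three-membered ring, and that three-membered ring comes through unchanged as drawn. The new six-membered ring runs C5, C8, C9, C6, C7, C3, and the shared carbon bridges C5 and C6.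

The step drawn here, read from left to right, is a Diels-Alder reaction with an alkyne as the dienophile.

How high is the climb to the saddle point? Is that one number, or does it change with the way the energy is evaluated on the very same structures? And where does the step end up?

Convention for all of these notes: unless something else is named, barriers are counted from the separated molecules and given in electronic energy, in the gas phase, at ωB97M-V/def2-TZVP//B3LYP-D3(BJ)/def2-SVP.

For this saddle point the calculation finds a barrier that comes to 20.2 kcal/mol in electronic energy above the separated molecules at ωB97M-V/def2-TZVP//B3LYP-D3(BJ)/def2-SVP in the gas phase.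

Now keep the structures and swap the level. Side by side, with the saddle point and the minima on both sides kept as optimised at B3LYP-D3(BJ)/def2-SVP, the barrier in electronic energy above the separated molecules in the gas phase comes to 15.4 kcal/mol at B3LYP-D3(BJ)/def2-SVP, 18.3 kcal/mol at B3LYP-D3(BJ)/def2-TZVP, 21.3 kcal/mol at M06-2X/def2-TZVP, 12.7 kcal/mol at PBE0-D3(BJ)/def2-SVP and 20.2 kcal/mol at ωB97M-V/def2-TZVP.

Next, each shift against the level that supplied the geometries. Taking them in turn, with B3LYP-D3(BJ)/def2-SVP as the reference, B3LYP-D3(BJ)/def2-TZVP//B3LYP-D3(BJ)/def2-SVP gives a barrier, counted from the separated molecules, that is 2.9 kcal/mol higher, in electronic energy in the gas phase.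

Next on the list, with B3LYP-D3(BJ)/def2-SVP as the reference, M06-2X/def2-TZVP//B3LYP-D3(BJ)/def2-SVP gives a barrier, counted from the separated molecules, that is 5.9 kcal/mol higher, in electronic energy in the gas phase.

And for the third, with B3LYP-D3(BJ)/def2-SVP as the reference, PBE0-D3(BJ)/def2-SVP//B3LYP-D3(BJ)/def2-SVP gives a barrier, counted from the separated molecules, that is 2.7 kcal/mol lower, in electronic energy in the gas phase.

Now the other end of the path.

The step ends with a reaction energy that comes to -25.3 kcal/mol in electronic energy between the minima at the two ends of the path at B3LYP-D3(BJ)/def2-SVP in the gas phase.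

Alongside it stands a reaction energy that comes to -29.5 kcal/mol in electronic energy between the minima at the two ends of the path at ωB97M-V/def2-TZVP//B3LYP-D3(BJ)/def2-SVP in the gas phase.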